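The ring of five atoms in which the bonds change belongs to the saddle point of the reaction `CC(=O)[N-:3]/[N+:9](C)=[N:2]/C.c1ccc([C:7]#[CH:8])nc1>>CC(=O)[N:3]1[N:9](C)[N:2](C)[CH:8]=[C:7]1c1ccccn1`. Three of its atoms, N3, N9 and N2, come from the nitrogen chain of `C/N=[N+](\C)[N-]C(C)=O`; the other two, C7 and C8, are the alkyne carbons of `C#Cc1ccccn1`.

Read the chain atom by atom. N3 bears the acetyl group and a formal negative charge. N9, the middle atom, bears a methyl group and a formal positive charge; it is joined to N3 by a single bond and to N2 by a double bond. N2 bears the second methyl group. The two formal charges stand on neighbouring atoms, and the chain as a whole is neutral. Its two ends, N3 and N2, are the atoms that take the new bonds.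

In the alkyne, C8 is the terminal carbon and bears a hydrogen. C7 carries a six-membered ring that holds one ring nitrogen, attached through the ring carbon next to that nitrogen.

The product as drawn tells which end meets which carbon. N2-C8 forms, so the nitrogen with the methyl group goes to the terminal alkyne carbon. N3-C7 forms in the same step, so the nitrogen with the acetyl group stands beside the carbon that carries the six-membered ring. No bond is drawn as breaking, and no atom leaves either partner.

The remaining bonds adjust to this. N2-N9 drops to a single bond, and C8-C7 drops to a double bond. N9-N3 is drawn as a single bond on both sides. The formal charges are gone in `CC(=O)[N:3]1[C:7](c2ccccn2)=[CH:8][N:2](C)[N:9]1C`, whose new ring holds five atoms: three nitrogens in a row and two carbons. The acetyl group and the six-membered ring on C7 appear unchanged.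

The structures alone leave open how high the barrier of this ring closure stands. Each number in a solvent rests on single points at the gas-phase geometries, in electronic energy at B3LYP-D3(BJ)/def2-SVP, and is set against the gas phase; the barrier is counted from the complex of the two partners; up to 0.5 kcal/mol counts as about the same. In the calculation, this step has a barrier of 14.9 kcal/mol in the gas phase. The conductor-like model raises the barrier by 1.0 kcal/mol in acetonitrile and raises it by 0.6 kcal/mol in toluene. SMD raises the barrier by 0.6 kcal/mol in acetonitrile and lowers it by 0.1 kcal/mol in toluene: the second counts as about the same as in the gas phase. Between the conductor-like model and SMD the barrier differs most for toluene: by 0.7 kcal/mol, SMD's being the lower. Charges are IAO charges. The labelled atoms are N3, N9 and N2 of the nitrogen chain with C7 and C8 of the alkyne, and at them N2-C8 and N3-C7 form, N2-N9 drops to a single bond, C8-C7 drops to a double bond, and N9-N3 is drawn as a single bond on both sides. Signs aside, the labelled atoms bear 0.23 e less charge at the transition state than at the reactant end of the path. Take 100 steps computed alike whose labelled atoms bear over 0.10 e less charge, signs aside, at the transition state: acetonitrile in the conductor-like model lowers the barrier in 31 of them, leaves it about the same in 35 and raises it in 34; this step is among the 34 with the higher barrier; in SMD acetonitrile raises this step's barrier.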